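`C[C@@H:2]1[CH:6]=[C:7](c2cccc([N+](=O)[O-])c2)[CH2:4][S:5]1(=O)=O>>C/[CH:2]=[CH:6]/[C:7](c1cccc([N+](=O)[O-])c1)=[CH2:4].O=[S:5]=O`

`C[Si](C)(C)O[C:7]1=[CH:6][C@@H:2](C)[S:5](=O)(=O)[CH2:4]1>>C[Si](C)(C)O[C:7](/[CH:6]=[CH:2]/C)=[CH2:4].O=[S:5]=O`

As drawn, from left to right, either reaction is a cheletropic loss of sulfur dioxide from a 3-sulfolene to a diene.

The single change between the two structures is the group on C7: an aryl ring in the 3-nitrophenyl member, and a trimethylsiloxy group in the trimethylsiloxy member. In the 3-nitrophenyl member, a ring carbon is bonded to C7, and the nitro group stands meta to that carbon. In the trimethylsiloxy member, an oxygen is bonded to C7, and that oxygen carries a silicon atom with three methyl groups.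

Each reactant is a five-membered cyclic sulfone with one carbon-carbon double bond in the ring. Going round the ring, S5 is bonded to C2 and to C4, C2 to C6, C6 to C7, and C7 to C4. S5 carries two oxygens, C2 carries a methyl group and is a stereocentre, and C4 is a methylene carbon. C6-C7 is the ring double bond.

The changes are the same in both reactions. C2-S5 breaks and C4-S5 breaks, while no pair of unbonded atoms becomes bonded. C2-C6 rises to a double bond, C7-C4 rises to a double bond, and C6-C7 drops to a single bond.

C7 neither gains nor loses a neighbour. It is next to C4, which is bonded to S5, and it is next to C6, which separates it from C2.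

The products are sulfur dioxide, which contains S5, and an open-chain diene. The diene has its methyl group on C2, a methylene end at C4, and the varied group on C7.

The energies at both levels rest on the geometries optimised at B3LYP-D3(BJ)/def2-SVP; no lower barrier is named where the two lie within 1.0 kcal/mol; the two barriers have the same kind of zero: the reactant at its lowest located minimum; the kind of energy and the medium stay the same throughout: electronic energy, in the gas phase.

For the 3-nitrophenyl member the barrier at M06-2X/def2-TZVP is 30.2 kcal/mol, for the trimethylsiloxy member it is 27.6 kcal/mol: the trimethylsiloxy member has the lower barrier, by 2.6 kcal/mol.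

At ωB97M-V/def2-TZVP the barrier is 32.0 kcal/mol for the 3-nitrophenyl member and 29.4 kcal/mol for the trimethylsiloxy member: the two lie 2.6 kcal/mol apart, and the trimethylsiloxy member has the lower barrier.

Going from M06-2X/def2-TZVP to ωB97M-V/def2-TZVP, the barrier of the 3-nitrophenyl member moves by +1.8 kcal/mol, that of the trimethylsiloxy member by +1.8 kcal/mol; the gap, the trimethylsiloxy member's barrier less the 3-nitrophenyl member's, stays at -2.6 kcal/mol: unchanged to the tenth.

Over 438 counted pairs, made of 294 reactions of this class, the sizes of the moves have these medians: 2.1 kcal/mol for a barrier, 0.2 kcal/mol for a gap; for eight of ten gaps the move is 0.4 kcal/mol or less; where the gap is called at M06-2X/def2-TZVP, in 280 pairs, the order holds at ωB97M-V/def2-TZVP in 267, turns in none and is too close to call in 13; this pair is among those counted.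

As for a further pair of this class, the gap at M06-2X/def2-TZVP stands for the gap at ωB97M-V/def2-TZVP, give or take 0.4 kcal/mol in eight cases of ten; a single barrier is another matter: its median move, 2.1 kcal/mol, is at least twice the gap's, 0.2 kcal/mol; these numbers leave aside how near either level comes to the truth.

This pair's gap moves by 0.0 kcal/mol, within the allowance of 0.4 kcal/mol; the order of the two holds, with the trimethylsiloxy member the lower at M06-2X/def2-TZVP as at ωB97M-V/def2-TZVP.

How often such an estimate holds was counted on some computed cases of the class; for further cases it may hold less often.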